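How does the barrier of this ring closure respond when the group on the aryl ring changes or moves?

Let us start with the one position that varies: the aryl group on the methylene carbon of the alkyne partner. Five are tried there: 4-methoxyphenyl, 3,5-difluorophenyl, 2-chlorophenyl, 3-methoxyphenyl and 2-methoxyphenyl. Take the 4-methoxyphenyl member as it is drawn: `[N-:8]=[N+:3]=[O:2].COc1ccc(C[C:1]#[CH:6])cc1>>COc1ccc(C[c:1]2[o:2][n:3][n:8][cH:6]2)cc1`. The small partner, `[N-]=[N+]=O`, stays the same in all five.

Every member makes the same two new bonds, O2-C1 and N8-C6, and at the transition state the reacting atoms form a ring of five atoms. The product ring holds O2, N3, N8, C6 and C1.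

What differs sits outside that ring. The methylene carbon stands between C1 and the aryl ring, and the substituents stand on the aryl ring. Sorted by place, the 2-chlorophenyl and 2-methoxyphenyl members carry their group ortho to the methylene. The 3-methoxyphenyl member carries its group meta, and the 3,5-difluorophenyl member has fluorine at both meta positions. The 4-methoxyphenyl member carries its group para. Sorted by group, three members bear a methoxy group, one bears chlorine and one bears two fluorines.

That leaves some open questions. How high is each barrier, what else varies from member to member, and how do the new bonds stand at the transition state?

Now the energies. Here the level is ωB97M-V/def2-TZVP//B3LYP-D3(BJ)/def2-SVP in the gas phase, energies are told in electronic energy and a barrier is measured from the separated molecules, save where something else is named.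

Let us take the members in pairs. The barrier in electronic energy above the separated molecules at ωB97M-V/def2-TZVP//B3LYP-D3(BJ)/def2-SVP in the gas phase for the 4-methoxyphenyl member, 27.9 kcal/mol, and that for the 3,5-difluorophenyl member, 28.3 kcal/mol, are about the same. Next comes a 28.6 kcal/mol barrier in electronic energy above the separated molecules at ωB97M-V/def2-TZVP//B3LYP-D3(BJ)/def2-SVP in the gas phase for the 2-chlorophenyl member. The barrier in electronic energy above the separated molecules at ωB97M-V/def2-TZVP//B3LYP-D3(BJ)/def2-SVP in the gas phase for the 3-methoxyphenyl member, 28.1 kcal/mol, and that for the 2-methoxyphenyl member, 27.2 kcal/mol, are about the same. The whole span is a range of 1.4 kcal/mol between the lowest and the highest value of the barrier in electronic energy above the separated molecules at ωB97M-V/def2-TZVP//B3LYP-D3(BJ)/def2-SVP in the gas phase in the series.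

What reaction energy belongs to each member? The calculation sets a reaction energy of -48.0 kcal/mol in electronic energy between the separate, relaxed molecules of the two sides at ωB97M-V/def2-TZVP//B3LYP-D3(BJ)/def2-SVP in the gas phase for the 4-methoxyphenyl member beside a reaction energy of -45.8 kcal/mol in electronic energy between the separate, relaxed molecules of the two sides at ωB97M-V/def2-TZVP//B3LYP-D3(BJ)/def2-SVP in the gas phase for the 3,5-difluorophenyl member. Next stands a reaction energy of -46.8 kcal/mol in electronic energy between the separate, relaxed molecules of the two sides at ωB97M-V/def2-TZVP//B3LYP-D3(BJ)/def2-SVP in the gas phase for the 2-chlorophenyl member, then a reaction energy of -47.4 kcal/mol in electronic energy between the separate, relaxed molecules of the two sides at ωB97M-V/def2-TZVP//B3LYP-D3(BJ)/def2-SVP in the gas phase for the 3-methoxyphenyl member. Then there is a reaction energy of -48.8 kcal/mol in electronic energy between the separate, relaxed molecules of the two sides at ωB97M-V/def2-TZVP//B3LYP-D3(BJ)/def2-SVP in the gas phase for the 2-methoxyphenyl member.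

How long is the forming O2-C1 at the saddle point? The optimised structures have O2-C1 measuring 2.19 Å at the transition state of the 4-methoxyphenyl member and O2-C1 measuring 2.17 Å at the transition state of the 3,5-difluorophenyl member. Then come O2-C1 measuring 2.17 Å at the transition state of the 2-chlorophenyl member, O2-C1 measuring 2.18 Å at the transition state of the 3-methoxyphenyl member and O2-C1 measuring 2.19 Å at the transition state of the 2-methoxyphenyl member.

How evenly do the two new bonds change? One convention comes in here: the charges are IAO charges and the bond orders are of Wiberg's kind, in the IAO basis, at B3LYP-D3(BJ)/def2-SVP. The saddle points show a synchronicity of 0.81 at the transition state of the 4-methoxyphenyl member and a synchronicity of 0.82 at the transition state of the 3,5-difluorophenyl member. Beside these stand a synchronicity of 0.82 at the transition state of the 2-chlorophenyl member, a synchronicity of 0.82 at the transition state of the 3-methoxyphenyl member and a synchronicity of 0.82 at the transition state of the 2-methoxyphenyl member.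

How far have the new bonds come? Take the 4-methoxyphenyl member as a sample: on average the two forming bonds stand at 26% of their change in bond order at the transition state of the 4-methoxyphenyl member.

And where on the path do the five stand? The transition state is early in all five members.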